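`C[C:8]1=[CH:9][C@H:6](c2ccc(C(F)(F)F)cc2)[O:1]1>>C[C:8](/[CH:9]=[CH:6]/c1ccc(C(F)(F)F)cc1)=[O:1]`

`C[C:8]1=[CH:9][C@@H:6](c2ccncc2)[O:1]1>>C[C:8](/[CH:9]=[CH:6]/c1ccncc1)=[O:1]`

Each of the two reactions drawn here, read from left to right, is a four-electron ring opening of a 2H-oxete.

One group separates the two drawings: the aryl group on C6 is a benzene ring carrying a trifluoromethyl group in the 4-(trifluoromethyl)phenyl member, and a pyridine ring in the 4-pyridyl member. The rest of each starting material has the same atoms joined in the same way. It is a four-membered ring of O1, C6, C9 and C8: one oxygen and three carbons. C8 and C9 share the ring's double bond. C8 carries a methyl group and is bonded to O1. C9 carries one hydrogen. C6 carries one hydrogen and the aryl group, and it is also bonded to O1.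

In both reactions the O1-C6 bond breaks, and the ring opens. No bond forms between atoms that were unbonded. The O1-C8 bond rises to a double bond, the C9-C6 bond rises to a double bond, and the C8-C9 bond drops to a single bond.

The changed group sits directly on C6, an atom of the bond that breaks. The trifluoromethyl group of the 4-(trifluoromethyl)phenyl member stands on the benzene carbon opposite the one joined to C6, and the ring nitrogen of the 4-pyridyl member holds that same opposite position.

Both products are open-chain methyl ketones, with C8 as the carbonyl carbon and O1 as its oxygen. Their carbon-carbon double bond is drawn trans, with the aryl group on C6.

A barrier means, for both members, the height above the reactant at its lowest located minimum; one set of geometries, from B3LYP-D3(BJ)/def2-SVP, serves both kinds of energy, and the harmonic frequencies come from there too; the barriers are told at B3LYP-D3(BJ)/def2-SVP, in the gas phase, all of them; a gap is called only where it is larger than 1.0 kcal/mol; a zero-point-corrected energy holds the electronic energy and the zero-point energy of the harmonic vibrations.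

The 4-(trifluoromethyl)phenyl member comes to a barrier of 18.7 kcal/mol in electronic energy, the 4-pyridyl member to one of 19.9 kcal/mol; the 4-(trifluoromethyl)phenyl member's is the lower by 1.2 kcal/mol.

In the zero-point-corrected energy, the 4-(trifluoromethyl)phenyl member has a barrier of 17.4 kcal/mol and the 4-pyridyl member one of 18.5 kcal/mol; the 4-(trifluoromethyl)phenyl member's is the lower by 1.1 kcal/mol.

The barriers move by -1.3 kcal/mol for the 4-(trifluoromethyl)phenyl member and by -1.4 kcal/mol for the 4-pyridyl member between electronic energy and the zero-point-corrected energy; with its sign, as the 4-pyridyl member's barrier less the 4-(trifluoromethyl)phenyl member's, the gap reads +1.2 kcal/mol and then +1.1 kcal/mol: a move of 0.1 kcal/mol.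

Among 368 counted pairs that 264 reactions of the class form, a single barrier moves by a median of 1.8 kcal/mol, the gap of a pair by a median of 0.1 kcal/mol, signs left aside; eight of ten gaps keep within 0.3 kcal/mol; among the 296 pairs with a called gap in electronic energy the order is the same in the zero-point-corrected energy for 291, the other way round for none and too close to call for 5; this pair is one of those counted.

With a further pair of the class in view, what the gap is in electronic energy serves as the estimate in the zero-point-corrected energy, and 0.3 kcal/mol is what eight of ten keep within; the barriers themselves move at least twice as far: 1.8 kcal/mol in the median against 0.1 kcal/mol; how true the harmonic treatment is lies outside these numbers.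

This pair's own move of the gap, 0.1 kcal/mol, lies within the 0.3 kcal/mol of eight in ten; the order of the two holds, with the 4-(trifluoromethyl)phenyl member the lower in electronic energy as in the zero-point-corrected energy.

How often such an estimate holds was counted on some computed cases of the class; for further cases it may hold less often.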